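`C[CH2:8][OH:6].COC(=O)OC[CH:7]=[O:2]>>C[CH:8]=[O:6].COC(=O)OC[CH2:7][OH:2]`

`C[CH2:8][OH:6].C1COC(C[CH:7]=[O:2])O1>>C[CH:8]=[O:6].C1COC(C[CH2:7][OH:2])O1`

The pair shown is made of two reactions of a single class: from left to right as drawn, an uncatalysed transfer of two hydrogens from an alcohol to a carbonyl group each time.

Both reactions have ethanol on the left-hand side and acetaldehyde on the right-hand side. In ethanol, C8 carries O6 and H8, and O6 carries H6; in acetaldehyde, C8 and O6 form the carbonyl group. Beside the ethanol, the left-hand side of the methoxycarbonyloxy member holds an aldehyde with carbonyl atoms C7 and O2, where C7 is bonded to a methylene carbon bearing the methoxycarbonyloxy group. The left-hand side of the 1,3-dioxolan-2-yl member holds the aldehyde in which that methylene carbon bears a 1,3-dioxolan-2-yl group. Each right-hand side holds the matching alcohol, with O2 as its hydroxyl oxygen. In both reactions, H8-C7 and H6-O2 are the new bonds of the right-hand side, and H8-C8 and O6-H6 are gone. The C7-O2 bond drops to a single bond, and the C8-O6 bond rises to a double bond. The one group that is changed stands on no atom whose bonds change: on both sides of each reaction it is attached to the methylene carbon next to C7. The methoxycarbonyloxy group is attached through its singly bonded oxygen, the 1,3-dioxolan-2-yl group through the ring carbon between the two ring oxygens.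

Both reaction energies are defined alike: the difference between the separate, relaxed molecules of the two sides, with the left-hand side subtracted; the four reaction energies are computed at B3LYP-D3(BJ)/def2-SVP for the gas phase; neither kind of energy has structures of its own: structures and harmonic frequencies are those of B3LYP-D3(BJ)/def2-SVP; lower means more negative or less positive, and a lower member is named only where the two differ by more than 1.0 kcal/mol; the zero-point-corrected energy of a molecule is its electronic energy together with what its harmonic vibrations hold at absolute zero.

In electronic energy, -6.1 kcal/mol is computed as the reaction energy of the methoxycarbonyloxy member, -4.6 kcal/mol as that of the 1,3-dioxolan-2-yl member: the methoxycarbonyloxy member is lower in reaction energy by 1.5 kcal/mol.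

For the reaction energy in the zero-point-corrected energy the calculation returns -5.9 kcal/mol for the methoxycarbonyloxy member and -4.3 kcal/mol for the 1,3-dioxolan-2-yl member, so that the methoxycarbonyloxy member lies 1.6 kcal/mol lower.

The 1,3-dioxolan-2-yl member's reaction energy less the methoxycarbonyloxy member's equals the energy of an exchange on paper, in which the 1,3-dioxolan-2-yl member's reaction runs forwards and the methoxycarbonyloxy member's backwards.

The methoxycarbonyloxy member's reaction energy shifts by +0.2 kcal/mol between electronic energy and the zero-point-corrected energy; the 1,3-dioxolan-2-yl member's shifts by +0.3 kcal/mol: the difference goes from +1.5 kcal/mol to +1.6 kcal/mol, a change of 0.1 kcal/mol.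

For 242 pairs from 215 reactions of the class, this change of the kind of energy shifts a reaction energy by 0.3 kcal/mol and the difference within a pair by 0.2 kcal/mol, median sizes; in eight pairs out of ten the difference changes by at most 0.4 kcal/mol; for the 153 pairs that can be ranked in electronic energy, the ranking in the zero-point-corrected energy is the same in 145, reversed in none and too close to call in 8; that count includes this pair.

On a further pair from this class, take the difference in the zero-point-corrected energy to be its value in electronic energy: within 0.4 kcal/mol of that value eight times out of ten; of the 153 ranked pairs the ranking survives in 145; the 0.2 kcal/mol of a difference compares with 0.3 kcal/mol for a reaction energy on its own: larger, though not double; what is measured is the change of the kind of energy, not the error of the harmonic treatment.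

Held against that rule, this pair's difference changes by 0.1 kcal/mol, within the rule's 0.4 kcal/mol; the ranking is the same both times: the methoxycarbonyloxy member lies lower in electronic energy and in the zero-point-corrected energy.

How often such an estimate holds was counted on some computed cases of the class; for further cases it may hold less often.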